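`C[C@H:5]1[CH:9]=[C:4](C=O)[CH2:8][C:2]1=[O:6]>>C/[CH:5]=[CH:9]/[C:4](C=O)=[CH2:8].[C-:2]#[O+:6]`

`CC(C)C[C:4]1=[CH:9][C@@H:5](C)[C:2](=[O:6])[CH2:8]1>>CC(C)C[C:4](/[CH:9]=[CH:5]/C)=[CH2:8].[C-:2]#[O+:6]`

As drawn, from left to right, either reaction is a cheletropic loss of carbon monoxide from a cyclic ketone to a diene.

Shared by the formyl member and the isobutyl member: each reactant is a five-membered cyclic ketone with one double bond in the ring. Going round the ring, C2 is the carbonyl carbon, double-bonded to O6. C5 is joined to C2 and C9 and carries a methyl group and one hydrogen. C9 and C4 are the two carbons of the ring double bond. C8 is the methylene joined to C4 and C2. C5-C2 breaks and C8-C2 breaks, and no bond joins atoms that started apart. C5-C9 rises to a double bond, C4-C8 rises to a double bond, C2-O6 rises to a triple bond, and C9-C4 drops to a single bond.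

The one change is the group on C4: a formyl group in the formyl member, an isobutyl group in the isobutyl member. C4 holds neither of the bonds that break; it stands next to C8, one of the two atoms that part from C2. The products are carbon monoxide, made of C2 and O6, and an open-chain diene. That diene has the methyl group on C5, a terminal methylene at C8, and the varied group still on C4.

No structure is optimised anew for either level: the geometries are those of B3LYP-D3(BJ)/def2-SVP; a barrier means, for both members, the height above the reactant at its lowest located minimum; no lower barrier is named where the two lie within 1.0 kcal/mol; the kind of energy and the medium stay the same throughout: electronic energy, in the gas phase.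

At B3LYP-D3(BJ)/def2-SVP one finds a barrier of 49.6 kcal/mol for the formyl member and of 52.5 kcal/mol for the isobutyl member; between the two lies a gap of 2.9 kcal/mol, the formyl member being the lower.

The formyl member comes to a barrier of 52.9 kcal/mol at ωB97M-V/def2-TZVP, the isobutyl member to one of 55.2 kcal/mol: the two lie 2.3 kcal/mol apart, and the formyl member has the lower barrier.

Going from B3LYP-D3(BJ)/def2-SVP to ωB97M-V/def2-TZVP, the barrier of the formyl member moves by +3.3 kcal/mol, that of the isobutyl member by +2.7 kcal/mol; with its sign, as the isobutyl member's barrier less the formyl member's, the gap reads +2.9 kcal/mol and then +2.3 kcal/mol: a move of 0.6 kcal/mol.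

With 320 pairs of 264 reactions of this class counted, a barrier's move has a median size of 2.5 kcal/mol, a gap's move one of 0.4 kcal/mol, and eight of ten gaps move by no more than 0.8 kcal/mol; counted over the 131 pairs whose gap is called at B3LYP-D3(BJ)/def2-SVP: the same order at ωB97M-V/def2-TZVP in 107, the other order in none, too close to call in 24; this pair is one of those counted.

If a further pair of this class is in question, the gap at ωB97M-V/def2-TZVP is usually found within 0.8 kcal/mol of the gap at B3LYP-D3(BJ)/def2-SVP; a single barrier is another matter: its median move, 2.5 kcal/mol, is at least twice the gap's, 0.4 kcal/mol; the 0.8 kcal/mol comes from the spread of the gaps' moves and holds nothing of the error of either level.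

Worked on this pair: a move of 0.6 kcal/mol, within the 0.8 kcal/mol that eight of ten keep; the formyl member has the lower barrier at B3LYP-D3(BJ)/def2-SVP and at ωB97M-V/def2-TZVP alike: the order holds.

How often such an estimate holds was counted on some computed cases of the class; for further cases it may hold less often.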